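`N#CC[C:9]#[N+:3][S-:5].c1csc([CH:7]=[O:4])c1>>N#CC[C:9]1=[N:3][S:5][C@H:7](c2cccs2)[O:4]1`

`[CH:9]#[N+:3][S-:5].c1csc([CH:7]=[O:4])c1>>c1csc([C@H:7]2[S:5][N:3]=[CH:9][O:4]2)c1`

The two reactions shown share their class: either one, taken from left to right as drawn, is a 1,3-dipolar cycloaddition of a nitrile sulfide to a carbonyl group.

The cyanomethyl member and the hydrogen member have the same carbonyl partner on the left-hand side, `[O:4]=[CH:7]c1cccs1`, an aldehyde whose carbonyl carbon C7 bears a thiophene ring and whose carbonyl oxygen is O4. Beside it in each member stands a nitrile sulfide with the chain C9, N3, S5: C9 is triply bonded to N3, N3 carries a formal positive charge and S5 a formal negative one. The right-hand side of each member is a single neutral molecule with a five-membered ring. The atoms of that ring, in sequence, are C9, N3, S5, C7 and O4. Two bonds are new on the right-hand side of both reactions: C9-O4 and S5-C7. The formal charges are gone; C9-N3 drops to a double bond, and O4-C7 drops to a single bond. The one group that is changed stands on C9: a cyanomethyl group in the cyanomethyl member, a hydrogen atom in the hydrogen member. C9 is itself an atom whose bonds change, and the group stands directly on it on each side: at the end of the nitrile sulfide chain on the left, and on the ring carbon between O4 and N3 on the right.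

Both reaction energies are defined alike: the difference between the separate, relaxed molecules of the two sides, with the left-hand side subtracted; lower means more negative or less positive, and a lower member is named only where the two differ by more than 1.0 kcal/mol; the reaction energies compared are electronic ones, from the single level B3LYP-D3(BJ)/def2-SVP; the structures of reactants and products were optimised once, in the gas phase, and both media use them.

In the gas phase, -33.8 kcal/mol is computed as the reaction energy of the cyanomethyl member, -29.9 kcal/mol as that of the hydrogen member; the difference comes to 3.9 kcal/mol, and the lower value belongs to the cyanomethyl member.

In a conductor-like polarizable continuum model of toluene the cyanomethyl member shows a reaction energy of -31.3 kcal/mol, the hydrogen member one of -27.8 kcal/mol: a difference of 3.5 kcal/mol, and the cyanomethyl member lies lower.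

Run the hydrogen member's reaction forwards and the cyanomethyl member's backwards, on paper: the energy of that exchange is the hydrogen member's reaction energy less the cyanomethyl member's.

Putting the conductor-like model of toluene in place of the gas phase shifts the cyanomethyl member's reaction energy by +2.5 kcal/mol and the hydrogen member's by +2.1 kcal/mol: the difference goes from +3.9 kcal/mol to +3.5 kcal/mol, a change of 0.4 kcal/mol.

From 36 reactions of this class 38 pairs were formed and counted: one reaction energy shifts by 2.4 kcal/mol and a pair's difference by 0.9 kcal/mol (median sizes); in eight pairs out of ten the difference changes by 1.4 kcal/mol at most; for the 31 pairs that can be ranked in the gas phase, the ranking in the conductor-like model of toluene is the same in 29, reversed in none and too close to call in 2; this pair is one of the pairs counted for the class.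

For one more pair from the class, take the difference in the conductor-like model of toluene to be its value in the gas phase: within 1.4 kcal/mol of that value eight times out of ten; in 29 of the 31 ranked pairs the lower member stays the same; a difference changes by 0.9 kcal/mol in the median, a reaction energy on its own shifts by 2.4 kcal/mol: at least twice as much; the counts compare one setting with the other and give no verdict on the continuum model.

This pair's own difference changes by 0.4 kcal/mol between the two settings, within the rule's 1.4 kcal/mol; the cyanomethyl member stays the lower member, in the gas phase and in the conductor-like model of toluene.

How often such an estimate holds was counted on some computed cases of the class; for further cases it may hold less often.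

The gas-phase reaction energies are better taken from ωB97M-V/def2-TZVP, which on the same geometries gives -42.4 kcal/mol for the cyanomethyl member and -37.7 kcal/mol for the hydrogen member.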